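`CC[C:4]#[N+:5][CH2-:6].COC[C:3]#[N:8]`

An ethyl group sits on C4 and a methoxymethyl group on C3 in the reaction as drawn: `CC[C:4]#[N+:5][CH2-:6].COC[C:3]#[N:8]>>CC[C:4]1=[N:5][CH2:6][N:8]=[C:3]1COC`. The oxygen of that methoxymethyl group stands one carbon away from C3.

What are the two molecules on the left? The first, `[CH2-:6][N+:5]#[C:4]CC`, has a formal positive charge on N5 and a formal negative charge on C6, a methylene end with two hydrogens. N5 is joined to C4 by a triple bond. The second, `COC[C:3]#[N:8]`, ends in N8, which carries no substituent and is joined to C3 by a triple bond.

The step drawn here, read from left to right, is a 1,3-dipolar cycloaddition of a nitrile ylide to a cyano group.

What stands on the right? One molecule, `CCC1=NCN=C1COC`, with a five-membered ring of three carbon atoms and two nitrogen atoms and no formal charge.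

Which bonds are new? Two bonds form: C4-C3 joins the two carbon atoms that bear the ethyl and methoxymethyl groups, and C6-N8 joins the methylene end to the nitrogen of the cyano group.

Which bonds are gone? The drawing breaks no bond outright. C3-N8 is triple on the left and double on the right, and the carbon-nitrogen triple bond of the ylide likewise becomes a double bond. C6, with its two hydrogens, is the one ring carbon that carries no double bond.

Both reaction energies are differences between the separate, relaxed molecules of the two sides, product side less reactant side; the class is one in which two molecules become one; the geometries, the harmonic frequencies and the energies all come from one level, B3LYP-D3(BJ)/def2-SVP in the gas phase; each species counts as an ideal gas at 1 atm, 298.15 K.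

The correction of this step is +18.5 kcal/mol: its reaction energy is -64.5 kcal/mol in electronic energy and -46.0 kcal/mol in free energy.

The entropy term alone comes to +14.8 kcal/mol: the product is one molecule where two moved and turned freely, and that motion is now vibration; the remaining +3.7 kcal/mol of the correction comes from zero-point energy and thermal enthalpy.

Over 22,021 computed steps of every class in which two molecules become one (up to 28 non-hydrogen atoms), around a median of +18.1 kcal/mol, four in five of the corrections lie from +16.1 kcal/mol to +19.7 kcal/mol; for a step whose class is not counted, that gives: electronic reaction energy plus 18.1 kcal/mol, margin 2.0 kcal/mol. The margin is too narrow for some kinds of joining, though, whose correction is only about 15 kcal/mol.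

The 39 steps counted for this class have their median correction at +18.8 kcal/mol, and four in five of the corrections lie between +18.3 kcal/mol and +19.8 kcal/mol; this step's own correction lies inside that range.

On a further step of the class the estimate of the reaction energy in free energy is its electronic reaction energy plus 18.8 kcal/mol, give or take 1.0 kcal/mol, as far as that range reaches from the median; both margins are on the correction between the two kinds of energy, neither on the level's own error.

On this step, by the count of molecules alone, -64.5 kcal/mol plus 18.1 kcal/mol gives -46.4 kcal/mol, 0.4 kcal/mol from the computed -46.0 kcal/mol: inside the count's margin of 2.0 kcal/mol.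

The class's rule, worked likewise: -64.5 kcal/mol plus 18.8 kcal/mol gives -45.7 kcal/mol, 0.3 kcal/mol from the computed -46.0 kcal/mol, inside the class's margin of 1.0 kcal/mol; on this step the class's rule is the closer of the two.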